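The reactant `Cc1c[o:7][c:2]([OH:4])[c:5]1O` is a five-membered ring holding one oxygen, O7. That oxygen is bonded to C2, and C2 carries the hydroxyl group whose oxygen is O4. The neighbour of C2 in the ring is C5, which bears a hydroxyl group of its own and is joined on its other side to the carbon that holds the methyl group.

What has to happen to reach `[H]/[O+:4]=[C-:2]/[C:5]1(O)C(C)=C[O:7]1`? In the product O7 is bonded to C5, and C2 stands outside the ring. The bond C5-O7 forms and the bond C2-O7 breaks. O7 moves from one carbon to the adjacent one. The ring that remains is four-membered, and C2 hangs on C5 as a side group, drawn with a negative formal charge beside a positively charged O4. The bond C2-O4, single in the reactant, rises to a double bond as drawn.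

Which atoms take part at the saddle point? C2, C5 and O7, and there the reacting atoms form a ring of three atoms.

How high is the climb, and how much does the answer depend on the level that is asked? Before any energy is named the convention has to be fixed: the level is B3LYP-D3(BJ)/def2-SVP in the gas phase and the energies are given in electronic energy, unless something else is named; a barrier is counted from the minimum at the reactant end of the path. The saddle point and the minima on both sides were optimised at that level, and every other level is a single point on those structures.

What does the geometry's own level find? For this shift of O7 the calculation gives an 89.7 kcal/mol barrier in electronic energy above the minimum at the reactant end of the path at B3LYP-D3(BJ)/def2-SVP in the gas phase. The product end of the path lies at an 80.6 kcal/mol reaction energy in electronic energy between the minima at the two ends of the path at B3LYP-D3(BJ)/def2-SVP in the gas phase.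

What remains when the dispersion term is left out? The computed result is an 89.5 kcal/mol barrier in electronic energy above the minimum at the reactant end of the path at B3LYP/def2-SVP//B3LYP-D3(BJ)/def2-SVP in the gas phase. On the size of that difference, at B3LYP-D3(BJ)/def2-SVP, in electronic energy, the D3(BJ) dispersion term moves the barrier, counted from the minimum at the reactant end of the path, by 0.2 kcal/mol, which counts as about the same.

What does the next level in the series say? It yields a 92.9 kcal/mol barrier in electronic energy above the minimum at the reactant end of the path at M06-2X/def2-TZVP//B3LYP-D3(BJ)/def2-SVP in the gas phase, along with a 78.4 kcal/mol reaction energy in electronic energy between the minima at the two ends of the path at M06-2X/def2-TZVP//B3LYP-D3(BJ)/def2-SVP in the gas phase. Against the starting level, going from B3LYP-D3(BJ)/def2-SVP to M06-2X/def2-TZVP//B3LYP-D3(BJ)/def2-SVP, in electronic energy in the gas phase, raises the barrier, counted from the minimum at the reactant end of the path, by 3.2 kcal/mol.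

And the remaining level? Here the climb comes out as an 86.6 kcal/mol barrier in electronic energy above the minimum at the reactant end of the path at ωB97M-V/def2-TZVP//B3LYP-D3(BJ)/def2-SVP in the gas phase, and the two ends of the path are separated by a 74.5 kcal/mol reaction energy in electronic energy between the minima at the two ends of the path at ωB97M-V/def2-TZVP//B3LYP-D3(BJ)/def2-SVP in the gas phase. As for the shift, going from B3LYP-D3(BJ)/def2-SVP to ωB97M-V/def2-TZVP//B3LYP-D3(BJ)/def2-SVP, in electronic energy in the gas phase, lowers the barrier, counted from the minimum at the reactant end of the path, by 3.1 kcal/mol.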